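Start with the bonds that have to be made and broken: in `c1cc([C@@H:8]([CH2:4][CH:1]=[CH2:5])[CH:7]=[CH2:3])co1>>c1cc(/[CH:8]=[CH:7]/[CH2:3][CH2:5][CH:1]=[CH2:4])co1`, C5-C3 has to be made and C4-C8 has to be broken. As drawn, from left to right, this step is a Cope rearrangement.

What is the reactant? Read it from C8, a stereocentre as drawn. C8 carries one hydrogen and three carbon groups: an allyl group through C4, a vinyl group through C7, and a furan ring. Follow the chain from one end and you pass C5, C1, C4, C8, C7 and C3. That makes six carbons, with a double bond at each end, C5-C1 and C7-C3, and with C4-C8 in the middle.

What is the product? Again you see an open chain with two carbon-carbon double bonds outside the furan ring, and the same six carbons now run C8, C7, C3, C5, C1, C4. One bond forms: C5-C3 joins the two methylene ends C5 and C3. One bond breaks: C4-C8. What happens to the bonds in between? C1-C4 rises to a double bond, and C8-C7 rises to a double bond. C5-C1 drops to a single bond, and C7-C3 drops to a single bond.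

Now, what sits on the reacting atoms? The furan ring stands on C8, at one end of the bond that breaks. The ring has five members, one of them oxygen, and it is joined through a ring carbon that is not itself bonded to the oxygen but has a neighbour that is. None of the ring's bonds changes as drawn. And the other five carbons of the chain? They carry hydrogens alone: C1 and C7 have one each, while C3, C4 and C5 have two each. In the product C8 still carries its hydrogen and the furan ring, but it is no longer a stereocentre. The new double bond C8-C7 stands directly on the furan ring and is drawn trans, with the ring on C8 and C3 on C7 at opposite sides. C4 ends up as a methylene end of the product.

What shape do the reacting atoms take on the way? At the saddle point C5, C1, C4, C8, C7 and C3 form a ring of six atoms, in a boat shape.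

A bond's progress is the share made of its change in Wiberg bond order from end to end of the path; the energies, electronic, in the gas phase, at B3LYP-D3(BJ)/def2-SVP, count from the minimum at the reactant end of the path. This step's barrier is 34.2 kcal/mol and its reaction energy -6.6 kcal/mol. At the saddle point C5-C3 measures 2.34 Å (bond order 0.32) and C4-C8 measures 2.28 Å (bond order 0.36). At the saddle point the two forming and breaking bonds have come 48% of their way on the mean; its class, 509 steps computed alike, has a median of 49%, with eight of ten from 47% to 53%: this step lies at the lower edge of that span, within a point of its end. Up to a reaction energy of -2.0 kcal/mol, their median, these steps make up the half with the lower reaction energies, with saddle points at a median of 48%; the other half at 50%: in this class the bonds have come less far at the saddle points of the steps with the lower reaction energies; this step is of the half with the lower reaction energies. Three classes, computed alike and ordered by their median reaction energies, each with that median and, behind it, the median of how far the bonds have come at its saddle points: 196 steps of the kind a retro-Diels-Alder loss of dinitrogen from the bicyclic adduct of an azine and an alkene: -35.2 kcal/mol, 39%; 36 steps of the kind a transfer of two hydrogens from an amine borane to an imine: -19.1 kcal/mol, 38%; this step's own class, 509 steps: -2.0 kcal/mol, 49%. Within 4 points of the median of this step's class: there lie eight of ten or more of its steps, and so much a next step of the class has to allow for; less far the lower that next step's reaction energy. B3LYP-D3(BJ)/def2-SVP puts this step's barrier too low: on the same geometries ωB97M-V/def2-TZVP gives 43.3 kcal/mol.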